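What can be claimed before any calculation? Only what the drawings show, so start there. The alkene `CCO[C:5]1=[CH:3]CCC1` has two carbons at its double bond, and they differ: C5 bears the ethoxy group, while C3 bears a hydrogen. Both carbons belong to a ring of five atoms, and each has a ring methylene next to it. The other molecule, nitrous oxide, `[N-:1]=[N+:6]=[O:7]`, is a chain of three atoms: N1 at one end, O7 at the other and N6 in the middle, with a formal negative charge on N1 and a formal positive charge on N6.

What has to happen? Both ends of the chain must bond to the two alkene carbons, and there are two ways to pair them. The first way is `[N-:1]=[N+:6]=[O:7].CCO[C:5]1=[CH:3]CCC1>>CCO[C@@:5]12CCC[C@@H:3]1[O:7][N:6]=[N:1]2`. Here O7-C3 forms and N1-C5 forms; call this the ethoxy-bearing carbon at nitrogen path. The second way is `[N-:1]=[N+:6]=[O:7].CCO[C:5]1=[CH:3]CCC1>>CCO[C@@:5]12CCC[C@@H:3]1[N:1]=[N:6][O:7]2`. Here O7-C5 forms and N1-C3 forms; this is the ethoxy-bearing carbon at oxygen path. On either path C3-C5 and N6-O7 drop to single bonds, and a new ring of five atoms, holding C3, C5, N1, N6 and O7, shares the C3-C5 bond with the old ring.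

Which pairing would one back from the structures alone? The forecaster reasoned that the ethoxy group would push electron density onto C3 and make it the nucleophilic site. It thought that any positive charge building up would be best carried on C5, next to the ethoxy oxygen. The forecaster judged that N1 would be the electrophilic end of the dipole and that O7 would prefer to close onto an electron-deficient carbon. The forecaster expected that pairing N1 with C3 and O7 with C5 would match both ends, and that the other pairing would mismatch both. The forecaster expected that the ethoxy-bearing carbon at oxygen path would have the lower barrier. The forecaster reasoned that a strong donor and an asynchronous path would make that mismatch worth more than a marginal amount of energy.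

What follows is electronic energy at ωB97M-V/def2-TZVP on geometries from B3LYP-D3(BJ)/def2-SVP in the gas phase, with each barrier counted from the separated molecules, wherever nothing else is named. As for the order of the two barriers, the blind forecast that the ethoxy-bearing carbon at oxygen path would have the lower barrier holds: the barrier in electronic energy above the separated molecules at ωB97M-V/def2-TZVP//B3LYP-D3(BJ)/def2-SVP in the gas phase on the ethoxy-bearing carbon at nitrogen path, 32.0 kcal/mol, is higher than that on the ethoxy-bearing carbon at oxygen path, 25.9 kcal/mol. The blind forecast of 7.0 kcal/mol for the gap by which the ethoxy-bearing carbon at oxygen path would lie below the other, both barriers taken in electronic energy above the separated molecules at ωB97M-V/def2-TZVP//B3LYP-D3(BJ)/def2-SVP in the gas phase, came out 0.9 kcal/mol too large, which counts as a hit. In the calculation, the barrier in electronic energy above the separated molecules at ωB97M-V/def2-TZVP//B3LYP-D3(BJ)/def2-SVP in the gas phase of the ethoxy-bearing carbon at nitrogen path lies 6.1 kcal/mol above that of the ethoxy-bearing carbon at oxygen path. The ethoxy-bearing carbon at oxygen path is favoured over the ethoxy-bearing carbon at nitrogen path, of the paths computed.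

Next, what do the two transition states look like? In each, the reacting atoms form a five-membered ring. To say how far a bond has come, one needs a measure: the bond orders are of Wiberg's kind, in the IAO basis, at B3LYP-D3(BJ)/def2-SVP. How far has each new bond come on the ethoxy-bearing carbon at nitrogen path? O7-C3 has made 38% of its change in bond order at the transition state of the ethoxy-bearing carbon at nitrogen path, and N1-C5 has made 42% of its change in bond order. And on the ethoxy-bearing carbon at oxygen path? O7-C5 has made 23% of its change in bond order at the transition state of the ethoxy-bearing carbon at oxygen path, and N1-C3 has made 44% of its change in bond order. At the transition state of the ethoxy-bearing carbon at oxygen path, O7-C5 is less advanced than N1-C3.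

Taken as a pair, how far have the bonds come at each saddle point? The mean share of their change in bond order that the two forming bonds have made at the transition state of the ethoxy-bearing carbon at oxygen path, 34%, is smaller than that at the transition state of the ethoxy-bearing carbon at nitrogen path, 40%. How evenly do they share the change? The synchronicity at the transition state of the ethoxy-bearing carbon at oxygen path, 0.67, is smaller than that at the transition state of the ethoxy-bearing carbon at nitrogen path, 0.94. Where do the saddle points stand on their paths? The transition state is early in both paths.

And the products? The reaction energy in electronic energy between the separate, relaxed molecules of the two sides at ωB97M-V/def2-TZVP//B3LYP-D3(BJ)/def2-SVP in the gas phase on the ethoxy-bearing carbon at oxygen path, -17.9 kcal/mol, is lower than that on the ethoxy-bearing carbon at nitrogen path, -14.5 kcal/mol. A last question: how do the two barriers stand with the method that supplied the geometries? The barrier in electronic energy above the separated molecules at B3LYP-D3(BJ)/def2-SVP in the gas phase on the ethoxy-bearing carbon at oxygen path, 19.5 kcal/mol, is lower than that on the ethoxy-bearing carbon at nitrogen path, 25.7 kcal/mol.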